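`O=[C:9]=[C:2](Cl)Cl.C1[CH:5]=[CH:3]1`

Two chlorine atoms sit on C2 of the ketene `O=[C:9]=[C:2](Cl)Cl`, and its neighbour C9 carries the oxygen through a double bond; C3 and C5 of cyclopropene `C1[CH:5]=[CH:3]1` each carry one hydrogen and are bridged by a methylene carbon. The reaction as drawn is `O=[C:9]=[C:2](Cl)Cl.C1[CH:5]=[CH:3]1>>O=[C:9]1[C:2](Cl)(Cl)[C@@H:3]2C[C@H:5]12`. The step drawn here, read from left to right, is a [2+2] cycloaddition of a ketene with an alkene to a cyclobutanone. The ketene unit is a chain of three atoms, oxygen, C9 and C2, joined by two double bonds, so C9 has two neighbours, while C2 bears the two chlorine atoms and no hydrogen. The alkene carbons C3 and C5 form the double bond inside a three-membered ring, whose third member is the methylene carbon. These two carbons are equivalent as drawn, so the labels alone tell which end of the ketene meets which alkene carbon. Two bonds form between the molecules: C2-C3 joins the chlorine-bearing carbon to one alkene carbon, and C9-C5 joins the carbonyl carbon to the other. The ketene bond C2-C9 drops to a single bond, and C5-C3 drops to a single bond in the same step. The carbon-oxygen double bond stays on C9, and the chlorine atoms stay on C2. New in the product is a four-membered ring of C9, C2, C3 and C5, fused to the three-membered ring through the C5-C3 bond, with C9 now a ring ketone carbon, C3 now bonded to C2 and C5 now bonded to C9. Barriers from the separated molecules, in electronic energy, in the gas phase, on geometries optimised at B3LYP-D3(BJ)/def2-SVP. This step's barrier reads 18.7 kcal/mol at M06-2X/def2-TZVP and 19.0 kcal/mol at ωB97M-V/def2-TZVP, a move by +0.3 kcal/mol. Eight of ten of the 86 steps of its class computed alike show a move between -0.5 kcal/mol and +0.5 kcal/mol, with a median of +0.1 kcal/mol: this step lies inside that span. Between M06-2X/def2-TZVP and ωB97M-V/def2-TZVP the class's median move is small, +0.1 kcal/mol: on a next step of this class computed alike it is the allowance that counts: 0.6 kcal/mol around the barrier at M06-2X/def2-TZVP with the median added, as in eight of ten or more of these steps. Tried on this step: 18.8 kcal/mol expected, 19.0 kcal/mol found at ωB97M-V/def2-TZVP: off by 0.2 kcal/mol, inside the allowance.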